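Look at what sits on and next to the reacting atoms in this reaction: `FC=[C:3]=[O:9].CC(C)[C:1](C)=[C:6]=O>>CC(C)[C@@:1]1(C)/[C:3](=C/F)[O:9][C:6]1=O`. As drawn, from left to right, this step is a [2+2] cycloaddition of two ketenes to a 4-alkylidene beta-lactone (the diketene type). What is each molecule? On the left you have fluoroketene, `FC=[C:3]=[O:9]`: C3 is doubly bonded to O9 and to a carbon that bears one fluorine and one hydrogen. Its partner, `CC(C)[C:1](C)=[C:6]=O`, is also a ketene: C6 is doubly bonded to C1 and to an oxygen, and C1 bears a methyl group and an isopropyl group. On the right you find a single molecule, `CC(C)[C@@:1]1(C)/[C:3](=C/F)[O:9][C:6]1=O`. It holds one ring of four atoms. Which bonds are new? C1-C3 forms, and C6-O9 forms. And which are gone? You see no atom leave its partner here: C1-C6 drops to a single bond, and C3-O9 drops to a single bond. What sits at the reacting atoms in the product? C1 carries the methyl group, the isopropyl group, C3 and C6, in the one configuration that the drawing gives. C3 is bonded to C1 and O9 and doubly bonded to the carbon with the fluorine, with the geometry of that double bond fixed in the drawing. C6 is bonded to C1 and O9 and doubly bonded to its oxygen. One set of geometries, optimised at B3LYP-D3(BJ)/def2-SVP, serves both levels; all energies are electronic energies in the gas phase; each reaction energy is taken between the separate, relaxed molecules of the two sides. For this step the calculation gives a reaction energy of -43.1 kcal/mol at B3LYP-D3(BJ)/def2-SVP and of -36.7 kcal/mol at B3LYP-D3(BJ)/def2-TZVP: a shift of +6.4 kcal/mol. Within the class, over 134 counted steps, the median shift is +6.4 kcal/mol, with eight of ten between +5.9 kcal/mol and +7.2 kcal/mol; this step is among those counted and lies inside that span. With a further step of this class in hand, the reaction energy at B3LYP-D3(BJ)/def2-TZVP is estimated as the one at B3LYP-D3(BJ)/def2-SVP plus 6.4 kcal/mol, give or take 0.8 kcal/mol, that span's farthest reach from its median; the margin is on the shift between the two levels alone, not on how accurate either level is. On this step -43.1 kcal/mol plus 6.4 kcal/mol gives -36.7 kcal/mol, which is the value computed at B3LYP-D3(BJ)/def2-TZVP to the tenth. For steps of this kind the more reliable ωB97M-V/def2-TZVP puts the reaction energy about 7 kcal/mol lower than B3LYP-D3(BJ)/def2-TZVP does, which would make it about -44 kcal/mol for this step.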